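Here is the molecule you brought: `c1cccc2cccc(c21)[NH:2][c:9]1[n:6]([c:7](=[O:4])sn1)-[c:8]1[cH:5]ccc2ccc[cH:3][c:10]12`. Start at the naphthalene at one end, which is bonded to the amino nitrogen N2. That nitrogen carries one hydrogen and is bonded to C9 of a five-membered ring. The ring continues through a second nitrogen, a sulfur and the carbonyl carbon C7 to the ring nitrogen N6. From N6, the bond N6-C8 leads to the second naphthalene, and that bond is the moving part. Your question was this: how tall is the barrier to the turn about N6-C8? The step is the passage of two linked aromatic rings through a common plane. Around N6-C8, C9 bears a nitrogen substituent, C7 bears a carbonyl oxygen, C10 belongs to a fused ring and C5 bears a hydrogen. The geometries and energies were taken from a neural network potential named OrbMol v2. In the flat form C9 lines up with C5, and C7 with C10.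

The forecaster saw crowding on both sides of the axis and reasoned that the two rings should start almost perpendicular, with little conjugation to lose across the bond. The amino arm could lean toward the naphthalene face, which seemed to hold the angle a little short of square. In the passage, the contact of O4 with the peri hydrogen H3 looked the harder one, though a weak attraction between them seemed to soften it. The five-membered ring splayed its outer bonds and gave more room than a six-membered ring would, while bending and rotation of the amino group could ease the contact at N2. The forecaster pictured a distorted saddle point, with the bonds at C8 and C7 bent out of plane and the naphthalene buckled. Comparison with hindered aryl imides then led to a substantial barrier, though not a locked axis.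

Here is what the calculation found. The twist of one ring against the other is about 75° before the turn, 7° in the transition structure and about 75° after the turn. The forecast of 80° for the twist at the start was about 5° too wide. Where C9 passes C5, the nearest approach is N2···H5 at 2.10 Å. On the edge where C7 faces C10, the closest contact at the saddle point is O4···H3 at 2.01 Å. N6-C8 is 1.43 Å before the turn, 1.46 Å at the saddle point and 1.43 Å after the turn. At the transition state the angle C7-N6-C8 comes to 127°; it is 121° before the turn and 122° after the turn. At the saddle point the dihedral angle C9-N6-C8-C10 comes to 173°. Numbers mean gas-phase electronic energy, measured from the starting form, unless said otherwise. Your answer is a 30.8 kcal/mol barrier in electronic energy. The path was followed from a single starting conformer. The guess for the barrier in electronic energy, 18.0 kcal/mol, ended up 12.8 kcal/mol too low. Beside it stands 31.6 kcal/mol as the free energy of activation at 298 K (low modes after Grimme). The potential aims to copy ωB97M-V/def2-TZVPD. The end minus the start is 0.1 kcal/mol in electronic energy, too little to call one the lower. In free energy at 298 K the end lies at 0.3 kcal/mol against the start. Only this passage was computed, not the one that brings C9 past C10.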